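The phenyl member is `O=c1o[cH:8][c:1](-c2ccccc2)[cH:9][cH:7]1.[CH:3]#[CH:4]>>O=C1O[C@H:8]2[C:1](c3ccccc3)=[CH:9][C@@H:7]1[CH:3]=[CH:4]2`, and the trimethylsilyl member is `C[Si](C)(C)[c:1]1[cH:9][cH:7]c(=O)o[cH:8]1.[CH:3]#[CH:4]>>C[Si](C)(C)[C:1]1=[CH:9][C@@H:7]2C(=O)O[C@H:8]1[CH:4]=[CH:3]2`.

The two reactions drawn here belong to one class: read from left to right, each is a Diels-Alder reaction of a 2-pyrone with an alkyne.

The single change between the two structures is the group on C1: the phenyl member carries a phenyl ring there, attached through one of its carbons, and the trimethylsilyl member carries a silicon atom bearing three methyl groups, attached through silicon. The rest of the two drawings is identical, apart from the handedness of the products, which is arbitrary, as each reaction gives both enantiomers. In each member a six-membered pyrone ring meets ethyne, the parent alkyne, whose carbons are C3 and C4. The ring consists of the carbonyl carbon, the ring oxygen and the four carbons C7, C9, C1 and C8, in that sequence, with C7 bonded to the carbonyl carbon and C8 bonded to the ring oxygen. In both reactions two bonds form, C7-C3 and C8-C4, and no bond breaks. C3-C4 drops to a double bond. C7-C9 and C1-C8 each drop to a single bond, and C9-C1 rises to a double bond. The varied group stands on C1, which forms no new bond to ethyne and is directly bonded to C8, an atom that gains one. C7 lies further off, separated from C1 by C9. Each product is a bridged bicyclic lactone with C7 and C8 as bridgeheads, linked by three two-atom bridges: the carbonyl carbon with the ring oxygen, C9 with C1, and C3 with C4.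

At 1.0 kcal/mol or less a gap counts as too close to call; the kind of energy and the level stay the same throughout: electronic energy, at B3LYP-D3(BJ)/def2-SVP; for either member a barrier is the height above the separated molecules; one set of geometries, from the gas phase, serves both media.

In the gas phase, the phenyl member has a barrier of 17.6 kcal/mol and the trimethylsilyl member one of 18.8 kcal/mol: the two lie 1.2 kcal/mol apart, and the phenyl member has the lower barrier.

In a conductor-like polarizable continuum model of acetonitrile one finds a barrier of 18.4 kcal/mol for the phenyl member and of 19.7 kcal/mol for the trimethylsilyl member: the two lie 1.3 kcal/mol apart, and the phenyl member has the lower barrier.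

The barriers move by +0.8 kcal/mol for the phenyl member and by +0.9 kcal/mol for the trimethylsilyl member between the gas phase and the conductor-like model of acetonitrile: the gap (the trimethylsilyl member's barrier less the phenyl member's) goes from +1.2 kcal/mol to +1.3 kcal/mol and so moves by 0.1 kcal/mol.

Across 533 counted pairs of 315 reactions in this class, the median size of a barrier's move is 1.2 kcal/mol, that of a gap's move 0.5 kcal/mol; 0.9 kcal/mol or less holds for eight of ten gaps; 344 of the pairs have a gap that is called in the gas phase: in the conductor-like model of acetonitrile the order is kept in 308 of these, turned round in none and too close to call in 36; this pair is among those counted.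

For a further pair of this class, the estimate of the gap in the conductor-like model of acetonitrile is the gap in the gas phase, to within 0.9 kcal/mol in eight cases of ten; a barrier by itself moves by 1.2 kcal/mol in the median, at least twice as far as a gap (0.5 kcal/mol); these numbers are on the change of medium alone, not on how true the continuum model is.

With 0.1 kcal/mol, the move of this pair's gap lies within the 0.9 kcal/mol that eight of ten keep; the phenyl member has the lower barrier in the gas phase and in the conductor-like model of acetonitrile alike: the order holds.

How often such an estimate holds was counted on some computed cases of the class; for further cases it may hold less often.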